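`N#Cc1ccc([C@H:4]2[CH2:2][CH:7]=[N:1]2)cc1`

How long is the C2-C4 bond at the point where this four-membered ring gives way? The step is drawn as `N#Cc1ccc([C@H:4]2[CH2:2][CH:7]=[N:1]2)cc1>>N#Cc1ccc(/[CH:4]=[N:1]\[CH:7]=[CH2:2])cc1`. The step drawn here, read from left to right, is a four-electron ring opening of a 1-azetine.

The ring of the reactant holds N1, C4, C2 and C7. C4 carries one hydrogen and a benzene ring, which has a cyano group at the position opposite the point of attachment. C2 is a methylene carbon joined to C4 and C7, and C7 carries one hydrogen and a double bond to N1. N1 closes the ring through its single bond to C4. In the product the ring is gone, and an open chain runs from C4 through N1 and C7 to a terminal methylene carbon, C2.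

Reading across the drawing, C2-C4 breaks. C2-C7 rises to a double bond, N1-C4 rises to a double bond, and C7-N1 drops to a single bond. Do these four changes pass through separate stages along the path, or through a single one? Where between the two ends does the transition state stand? Does either end of the breaking bond take up charge?

Along the path the bonds change in one stage. The optimised structures have C2-C4 at 1.57 Å at the reactant end of the path and C2-C4 at 2.16 Å at the transition state. The bond orders are of Wiberg's kind, in the IAO basis and the charges are IAO charges, at B3LYP-D3(BJ)/def2-SVP. On this measure, C2-C4 stands at 47% of its change in bond order at the transition state, with a C2-C4 bond order of 0.53. The remaining three bonds show a C2-C7 bond order of 1.32, an N1-C4 bond order of 1.30 and a C7-N1 bond order of 1.62. As for its place between reactant and product, the transition state is central.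

Now the two ends of the breaking bond. The methylene end has a charge of -0.29 e on C2 at the reactant end of the path and a charge of -0.33 e on C2 at the transition state. The carbon bearing the benzene ring has a charge of 0.01 e on C4 at the reactant end of the path and a charge of 0.05 e on C4 at the transition state.

How high is the climb to this structure, and where does the step end? Energies are given in enthalpy at ωB97M-V/def2-TZVP//B3LYP-D3(BJ)/def2-SVP in the gas phase, unless something else is named, and a barrier is counted from the reactant at its lowest located minimum. The ring opening has a barrier in enthalpy above the reactant at its lowest located minimum at ωB97M-V/def2-TZVP//B3LYP-D3(BJ)/def2-SVP in the gas phase that comes to 37.2 kcal/mol. For the whole step, from the ring to the open chain, the calculation gives a reaction energy in enthalpy between the separate, relaxed molecules of the two sides at ωB97M-V/def2-TZVP//B3LYP-D3(BJ)/def2-SVP in the gas phase that comes to -2.2 kcal/mol.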